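`C/[C:8](CC#N)=[S+:2]\[O-:7].c1coc([C:9]#[CH:6])n1>>C[C@:8]1(CC#N)[S:2][O:7][C:9](c2ncco2)=[CH:6]1`

`CC/[C:8](C)=[S+:2]/[O-:7].c1coc([C:9]#[CH:6])n1>>CC[C@:8]1(C)[S:2][O:7][C:9](c2ncco2)=[CH:6]1`

The pair shown is made of two reactions of a single class: from left to right as drawn, a 1,3-dipolar cycloaddition of a sulfine (a thiocarbonyl oxide) to an alkyne each time.

Both reactions have the same alkyne on the left-hand side: a terminal triple bond C6-C9, with hydrogen on C6 and an oxazole ring on C9. Beside it, in the cyanomethyl member and in the ethyl member alike, stands a sulfine in which C8 is doubly bonded to S2, and S2, with a formal positive charge, is singly bonded to O7, with a formal negative charge; C8 also carries a methyl group. On the right-hand side of each reaction stands one neutral molecule with a five-membered ring running C8, S2, O7, C9, C6. The bonds new on that side are C8-C6 and O7-C9. No bond is gone outright: C8-S2 drops to a single bond, C6-C9 drops from a triple to a double bond, and the formal charges on S2 and O7 are gone. The one group that changes is the second substituent on C8: a cyanomethyl group in the cyanomethyl member, an ethyl group in the ethyl member. On the left-hand side it sits directly on C8, an atom whose bonds change; on the right-hand side it sits on that same atom, now a ring carbon bonded to S2 and C6. Each group is attached to C8 through a methylene carbon, and on that carbon stands the cyano group of the one and the terminal methyl of the other.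

The same structures, optimised at B3LYP-D3(BJ)/def2-SVP, are used for both kinds of energy, and the harmonic frequencies come from that level; neither the level nor the medium changes: each number is a reaction energy at B3LYP-D3(BJ)/def2-SVP in the gas phase; lower means more negative or less positive, and a lower member is named only where the two differ by more than 1.0 kcal/mol; right-hand side less left-hand side, taken between the separate, relaxed molecules of the two sides: that is either member's reaction energy; zero-point correction means adding, for each molecule, the energy that its harmonic vibrations keep at absolute zero. In electronic energy the reaction energy of the cyanomethyl member is -63.2 kcal/mol and that of the ethyl member -62.0 kcal/mol; the cyanomethyl member's reaction energy is the lower of the two, by 1.2 kcal/mol. In the zero-point-corrected energy the cyanomethyl member shows a reaction energy of -59.2 kcal/mol, the ethyl member one of -58.1 kcal/mol, so that the cyanomethyl member lies 1.1 kcal/mol lower. On paper, the ethyl member's reaction forwards and the cyanomethyl member's backwards add up to an exchange, whose energy is the ethyl member's reaction energy less the cyanomethyl member's. The cyanomethyl member's reaction energy shifts by +4.0 kcal/mol between electronic energy and the zero-point-corrected energy; the ethyl member's shifts by +3.9 kcal/mol; the difference reads +1.2 kcal/mol in electronic energy and +1.1 kcal/mol in the zero-point-corrected energy and so changes by 0.1 kcal/mol. The count for this class covers 566 pairs built from 461 reactions: the median shift of a reaction energy is 4.3 kcal/mol in size, the median change of a difference 0.2 kcal/mol; eight in ten differences change by 0.3 kcal/mol or less; ranking is possible in electronic energy for 435 pairs: in the zero-point-corrected energy the ranking comes out the same in 422, opposite in none, too close to call in 13; that count includes this pair. For one more pair from the class, no correction is applied: the difference in electronic energy is taken over in the zero-point-corrected energy, and eight times out of ten that misses by 0.3 kcal/mol or less; of the 435 ranked pairs the ranking survives in 422; the 0.2 kcal/mol of a difference compares with 4.3 kcal/mol for a reaction energy on its own: at least double; the counts compare one setting with the other and give no verdict on the harmonic treatment. This pair: a change of 0.1 kcal/mol in the difference, within the 0.3 kcal/mol that covers eight pairs in ten; in electronic energy as in the zero-point-corrected energy, the lower reaction energy belongs to the cyanomethyl member.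

How often such an estimate holds was counted on some computed cases of the class; for further cases it may hold less often.

A basis as small as def2-SVP describes oxidised sulfur poorly. On the same geometries the more reliable ωB97M-V/def2-TZVP gives electronic reaction energies of -52.9 kcal/mol for the cyanomethyl member and -51.2 kcal/mol for the ethyl member.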